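Look at what sits on the reacting atoms before you think about anything else. The first molecule is `CO[C:2]([CH3:5])=[C:6](C)C`, the second is `[CH2:7]=[O:3]`. In the first, C2 carries a methoxy group and is doubly bonded to C6. C6 carries two methyl groups. The third group on C2 is the methyl carbon C5, and one of its hydrogens is named H5. In the second molecule the carbonyl carbon C7 carries only two hydrogens, and its oxygen is O3. Here is the whole change as drawn: `CO[C:2](=[C:6](C)C)[CH3:5].[O:3]=[CH2:7]>>CO[C:2]([C:6](C)(C)[CH2:7][OH:3])=[CH2:5]`.

Which bonds change? C6-C7 forms, O3-H5 forms and C5-H5 breaks, so two bonds form and one breaks. C2-C6 drops to a single bond, C2-C5 rises to a double bond and C7-O3 drops to a single bond. Count the reacting atoms: C2, C6, C7, O3, H5 and C5 make a ring of six atoms at the transition state.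

What would you expect from these structures alone? The forecaster reasoned that the methoxy group makes the alkene rich in electrons. It reasoned that this donation is concentrated on C6. The forecaster judged formaldehyde to be small and highly electrophilic. It expected C6 to attack C7 as the natural first event. Positive character should then build up at C2, where the methoxy oxygen could stabilize it. Negative charge growing on O3 should then act as the base that pulls H5 off C5. The forecaster concluded that C6-C7 would change before C5-H5. The forecaster expected the path to run in two stages. The forecaster expected a central transition state. It reasoned that so reactive a pair should have a barrier lower than that of an unactivated alkene with formaldehyde.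

Now follow the reaction along its path, with your eye on three bonds: C6-C7, O3-H5 and C5-H5. Two conventions come first. Unless something else is named, an energy here is an electronic energy at B3LYP-D3(BJ)/def2-SVP in the gas phase, and a barrier is counted from the complex of the two partners. The bond orders are of Wiberg's kind, in the IAO basis and the charges are IAO charges.

Where do the three bonds stand on the climb? At 24% of the stretch of the path in which the bonds change the electronic energy at B3LYP-D3(BJ)/def2-SVP in the gas phase is 7.9 kcal/mol above the complex of the two partners, with C6-C7 at 2.28 Å (bond order 0.18), O3-H5 at 1.88 Å (0.06), C5-H5 at 1.11 Å (0.87). Keep reading the same distances upward until the energy stops climbing. Where does that happen? The transition state lies at 60% of the stretch of the path in which the bonds change. How high is that transition state? In the calculation, it comes to a barrier of 18.4 kcal/mol in electronic energy above the complex of the two partners at B3LYP-D3(BJ)/def2-SVP in the gas phase. Beside it stands a barrier of 21.0 kcal/mol in electronic energy above the complex of the two partners at ωB97M-V/def2-TZVP//B3LYP-D3(BJ)/def2-SVP in the gas phase. The blind forecast of 17.0 kcal/mol for the barrier in electronic energy above the complex of the two partners at B3LYP-D3(BJ)/def2-SVP in the gas phase was 1.4 kcal/mol too low, which counts as a hit. For the place of the saddle point on the path, the blind forecast that the transition state would be central holds: judged by how far the bond changes have come, the transition state is central.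

Do the bonds change together or one after the other? Take each bond in turn. C6-C7 is half changed at 55% of the stretch of the path in which the bonds change, O3-H5 is half changed at 65% of that stretch, and C5-H5 is half changed at 64% of that stretch. Now stop at the transition state itself. C6-C7 is further along than C5-H5 at the transition state. At the transition state, C6-C7 is further along than O3-H5. At the transition state, C5-H5 and O3-H5 are about equally far along. Concerning the sequence, the blind forecast that C6-C7 would change before C5-H5 along the path has the numbers leaning its way: they put C6-C7 ahead, though not by enough on every measure for a firm call. And the shape of the whole path? The forecast that the path would run in two stages does not hold: the path runs in one stage.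

Now turn to the far side of the barrier and look at the same three bonds again. At 99% of the stretch of the path in which the bonds change the electronic energy at B3LYP-D3(BJ)/def2-SVP in the gas phase is 10.3 kcal/mol below the complex of the two partners, with C6-C7 at 1.59 Å (bond order 0.92), O3-H5 at 0.98 Å (0.79), C5-H5 at 1.92 Å (0.07). At 99% of that stretch the path is not yet at its end: the energy there lies 5.3 kcal/mol above the minimum at the product end of the path. The calculation gives a reaction energy of -15.6 kcal/mol in electronic energy between the minima at the two ends of the path at B3LYP-D3(BJ)/def2-SVP in the gas phase.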